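Two bonds have to be made in `[CH:5]#[N+:1][CH2-:8].CC/[CH:4]=[CH:9]/C=O>>CC[C@@H:4]1[CH:5]=[N:1][CH2:8][C@H:9]1C=O`: C5-C4 and C8-C9. The step drawn here, read from left to right, is a 1,3-dipolar cycloaddition of a nitrile ylide to an alkene. On the left stands the ylide, a three-atom chain in which N1 carries the formal positive charge and C8, a methylene end, the formal negative charge; C5, the other end, bears one hydrogen and is triple-bonded to N1. Its partner is an open-chain aldehyde with a carbon-carbon double bond between C4 and C9. C4 bears an ethyl group and C9 the aldehyde group, drawn trans across that double bond, and each of these carbons has one hydrogen. On the right stands a single five-membered cyclic imine that carries no formal charge. No bond is drawn as broken outright. C4-C9 drops to a single bond, and the link between C5 and N1 is a double bond in the product where the ylide has a triple bond. C4 and C9 are both stereocentres in the product, with the configuration drawn.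

The geometries come from B3LYP-D3(BJ)/def2-SVP and stay the same at both levels; by reaction energy is meant the difference between the separate, relaxed molecules of the two sides; all energies are electronic energies in the gas phase. The reaction energy of this step is -68.5 kcal/mol at M06-2X/def2-TZVP, -72.1 kcal/mol at ωB97M-V/def2-TZVP; that is a shift of -3.6 kcal/mol. In this class, with 262 steps counted, the shift has a median of -3.8 kcal/mol, eight of ten from -4.3 kcal/mol to -3.4 kcal/mol; this step is among those counted and lies inside that span. For a further step in this class, its reaction energy at M06-2X/def2-TZVP less 3.8 kcal/mol stands for the one at ωB97M-V/def2-TZVP, give or take 0.5 kcal/mol, that span's farthest reach from its median; that margin is on the change of level alone. This step by the rule: -68.5 kcal/mol less 3.8 kcal/mol comes to -72.3 kcal/mol; the value computed at ωB97M-V/def2-TZVP is -72.1 kcal/mol, 0.2 kcal/mol away, inside the margin.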